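Both sides of the step hold the same atoms and the same bonds: a thiazole carrying a dimethylphenyl ring, a thiophene carrying a piperidine sulfonyl group, and the amide that joins them. Here it is on the board: `[c:1]1(ccc(S(=O)(N2CCCCC2)=O)s1)[C:6]([NH:3][c:2]1nc(-c2c(ccc(c2)C)C)cs1)=[O:5]`. The moving part is C6-N3, the bond from the carbonyl carbon to the amide nitrogen. The step is a turn around the carbon-nitrogen bond in an N-aryl amide. The side of O5 is held by H3 in the first minimum and by C2 in the second minimum. Behind geometries and energies stands OrbMol v2, a neural network potential.

The forecaster saw the drawing, the type of step and a note on the start, and no number. It took this motion to start from the less favoured amide form, with C2 opposite O5 and next to the thiophene ring, where the rings crowded each other and the contact between O5 and the thiazole sulfur was missing. It therefore pictured the end as the usual planar secondary amide, with that sulfur-oxygen contact and good conjugation throughout, and called the step clearly downhill, further than in a simple anilide. For the barrier it looked to the overlap between the nitrogen lone pair and the carbonyl, which it judged weaker than in an alkyl amide: the electron-poor thiazole pulled the lone pair toward itself, and the thiophene donated into the carbonyl, though the sulfonyl group tempered that donation. It reasoned that at the saddle the lone pair still fed the thiazole ring, which stabilised that point, and it counted the climb from this higher-lying start as the climb from the stable form minus the gap between the forms. At the saddle it saw C6-N3 giving up its partial double-bond character as nitrogen pyramidalised, and it stretched the bond accordingly.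

Now we put the computed profile on the board. Barriers count from the starting form, in gas-phase electronic energy. We find a saddle point 12.0 kcal/mol above the start. The path began from one initial conformer. The guess of 12.5 kcal/mol for the barrier came out 0.5 kcal/mol too high. The end lies 2.8 kcal/mol below the start, and we read a return barrier of 14.8 kcal/mol. The guess for the end minus the start, -6.0 kcal/mol, came out 3.2 kcal/mol too low.

What does the axis do? C6-N3 comes to 1.45 Å at the saddle point, against 1.38 Å in the first minimum and 1.37 Å in the second minimum. The forecast of 1.44 Å for the axis at the saddle point turned out 0.01 Å too short. The other bonds on the carbonyl carbon carry their own numbers. C6-O5 reads 1.20 Å at the saddle point, against 1.21 Å in the first minimum and 1.22 Å in the second minimum. In the first minimum C6-C1 is 1.49 Å, at the saddle point 1.47 Å, in the second minimum 1.48 Å. How does the nitrogen sit at the top? The total of the bond angles around N3 goes from 359° in the first minimum to about 340° at the saddle and to 360° in the second minimum.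

We follow the turn through the torsions. In the first minimum the torsion angle O5-C6-N3-H3 is about 5°, at the transition state 70°, in the second minimum about 175°. In the first minimum the torsion angle O5-C6-N3-C2 is about -160°, at the transition state -60°, in the second minimum about 0°. At the transition state H3 and C2 straddle the carbonyl plane and lean toward O5. C2-N3 turns as well on the way, and C6-C1 turns as well on the way.

We add the pedigree of these numbers. OrbMol v2 was fitted to ωB97M-V/def2-TZVPD. We mark one last line on the board. Just one of the two ways over the top was computed.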